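What barrier does the step `[CH:2]#[N+:8][O-:4].CN(C)[C:1]#[C:3]C>>CN(C)[c:1]1[cH:2][n:8][o:4][c:3]1C` have, and where does that barrier stand among steps of its class? No bond must be broken here, and two must be made: C2-C1 forms and O4-C3 forms. The step drawn here, read from left to right, is a 1,3-dipolar cycloaddition of a nitrile oxide to an alkyne. The nitrile oxide `[CH:2]#[N+:8][O-:4]` is a chain of three heavy atoms: C2 carries one hydrogen and a triple bond to N8, which has the positive charge, and O4 on N8 has the negative charge. The alkyne `C[C:3]#[C:1]N(C)C` has its triple bond between C1 and C3; C1 carries the dimethylamino group and C3 carries a methyl group. New in the product `C[c:3]1[o:4][n:8][cH:2][c:1]1N(C)C` is a neutral five-membered ring: C1 now bears C2 beside its dimethylamino group, and C3 now bears O4 beside its methyl group. On geometries from B3LYP-D3(BJ)/def2-SVP throughout: electronic energies in the gas phase, with barriers from the complex of the two partners. The barrier of this step: 25.8 kcal/mol at M06-2X/def2-TZVP; 23.1 kcal/mol at ωB97M-V/def2-TZVP; the move, -2.7 kcal/mol. That move has a median of -2.2 kcal/mol in its class (37 steps computed alike) and runs from -3.4 kcal/mol to -1.4 kcal/mol in eight of ten: this step lies inside that span. Take what M06-2X/def2-TZVP gives for the barrier of a next step computed alike, add the class's median, and the result estimates the ωB97M-V/def2-TZVP barrier within an allowance of 1.2 kcal/mol: no fewer than eight of ten counted steps lay within the allowance. Taken as it is, this step's barrier at M06-2X/def2-TZVP misses the one at ωB97M-V/def2-TZVP by 2.7 kcal/mol; after the median is added the sum, 23.6 kcal/mol, stands 0.5 kcal/mol away, within the allowance. The 37 steps counted include this step.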